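Look at the reacting atoms and at what sits on them in the step as drawn: `C[N+:4]([B-:7](F)(F)[CH2:1][C:9](c1cccc(Cl)c1)=[CH2:3])=[CH2:2]>>C[N:4]([B:7](F)F)[CH2:2][CH2:3][C:9](c1cccc(Cl)c1)=[CH2:1]`. As drawn, from left to right, this step is a transfer of the allyl group from boron to the imine carbon within the adduct of an allylborane with an imine, over a ring of six, giving an aminoborane.

What sits on boron? B7 carries two fluorines, the nitrogen N4 and the methylene C1, and it bears the formal negative charge. And on nitrogen? N4 carries a methyl group, B7 and a double bond to the methylene end C2, and it bears the formal positive charge. Now trace the carbon chain from boron for yourself: C1 is joined to C9, and C9 carries a phenyl ring with a chlorine in the meta position and a double bond to the methylene end C3.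

Which bonds must change? C3-C2 forms and C1-B7 breaks. C9-C1 rises to a double bond, C3-C9 drops to a single bond, and N4-C2 drops to a single bond. In the calculation, the six reacting atoms C1, B7, N4, C2, C3 and C9 form a ring at the saddle point, and that ring is a chair.

What is new in the product? You now have a two-carbon link from N4 through C2 and C3 to C9, a methylene end C1 doubly bonded to C9, a neutral nitrogen, and a neutral boron with three neighbours.

Both barriers are electronic energies in the gas phase, counted from the reactant at its lowest located minimum, on geometries from B3LYP-D3(BJ)/def2-SVP. This step's barrier is 3.9 kcal/mol at B3LYP-D3(BJ)/def2-SVP and 5.8 kcal/mol at B3LYP-D3(BJ)/def2-TZVP: it moves by +1.9 kcal/mol. The median move among 192 steps of its class computed alike is +1.4 kcal/mol; eight of ten of those steps lie between +1.0 kcal/mol and +1.9 kcal/mol: this step lies at the upper edge of that span. For a next step computed alike, put the B3LYP-D3(BJ)/def2-TZVP barrier at the B3LYP-D3(BJ)/def2-SVP barrier plus the class's median, allowance 0.5 kcal/mol: the sum lay that near in eight of ten or more of the steps counted. With nothing added this step's barriers at B3LYP-D3(BJ)/def2-SVP and at B3LYP-D3(BJ)/def2-TZVP lie 1.9 kcal/mol apart; the sum with the median, 5.3 kcal/mol, is 0.5 kcal/mol off, within the allowance. The 192 steps counted include this step.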